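`[N-:9]=[N+:4]=[O:8].c1cc([C:3]#[CH:5])ccn1`

O8-C5 and N9-C3 are the two bonds that form in `[N-:9]=[N+:4]=[O:8].c1cc([C:3]#[CH:5])ccn1>>c1cc(-[c:3]2[n:9][n:4][o:8][cH:5]2)ccn1`, and the drawing marks no bond as broken outright.

As drawn, from left to right, this step is a 1,3-dipolar cycloaddition of nitrous oxide to an alkyne.

Nitrous oxide is drawn as a chain of three atoms: N9 at one end with a formal negative charge, N4 in the centre with a formal positive charge, O8 at the other end, and double bonds in O8-N4 and N4-N9. The alkyne is a pyridine with an ethynyl group on the ring carbon opposite the ring nitrogen. Of its triple bond C5-C3, the end C5 bears one hydrogen and C3 bears the pyridine ring. C5 takes O8, and C3 takes N9. What is new in the product is a five-membered ring of C3, C5, O8, N4 and N9, in which the formal charges at N9 and N4 are gone. O8-N4 drops to a single bond, and C5-C3 drops to a double bond. C5 now bears O8 and its hydrogen, while C3 bears N9 and the pyridine ring.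

The two barriers told here count from the separated molecules; in this class two molecules meet at the saddle point; all at B3LYP-D3(BJ)/def2-SVP in the gas phase, the geometries and harmonic frequencies too.

To the electronic barrier is added the change in zero-point energy, the energy that a molecule's vibrations keep even at absolute zero.

This step shows 24.6 kcal/mol as electronic barrier and 25.3 kcal/mol with zero-point energy, hence a correction of +0.7 kcal/mol.

119 steps counted for the class: a median correction of +0.6 kcal/mol, four in five between +0.5 kcal/mol and +0.7 kcal/mol; this step's correction lies at the upper end of that range.

For a further step of the class: its electronic barrier plus 0.6 kcal/mol, margin 0.1 kcal/mol: enough in at least four of five counted steps.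

Here: 25.2 kcal/mol by the sum, 25.3 kcal/mol by the calculation: 0.1 kcal/mol apart, inside the margin.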